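On seeing the two reactants, the forecaster thought that this step asks a great deal of a single transition state. What do the drawn structures themselves say? The reactants are `C[CH2:1][NH:9][NH2:3]` and `C[N:8]=[O:7]`, and the single product is `C[N:8]([OH:7])[NH:9][NH:3][CH2:1]C`. Between reactant and product, C1-N3 forms, N8-N9 forms and O7-H3 forms, while C1-N9 breaks and N3-H3 breaks. The reacting atoms make a ring of six atoms at the saddle point.

Which of these changes would cost something? The forecaster reasoned that the attack of N9 on N8 would be the easy part, and that the transfer of H3 to O7 would ask for little motion. It expected the cost to come from the shift of the ethyl carbon between the two neighbouring nitrogens. The forecaster pictured C1 bridging N9 and N3 with its bonding weakened, and it thought that no adjacent pi system would help. Coupling that shift to the other changes should distort the transition state in several places at once, so the forecaster expected a barrier above that of ordinary polar additions. The forecaster argued that the shift would be completed only once the new nitrogen-nitrogen and oxygen-hydrogen bonds were developed, so the transition state should look like the product. It guessed that H3 would sit slightly beyond the centre between N3 and O7, with both distances stretched beyond ordinary bonds.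

What has to be known before any of this can be checked? The geometry comes before anything else. The calculation gives C1-N3 at 2.18 Å and N8-N9 at 1.56 Å and O7-H3 at 1.04 Å and C1-N9 at 1.96 Å and N3-H3 at 1.61 Å at the transition state. How far has each bond changed at that point? That needs a definition: bond orders are Wiberg bond orders in the IAO basis and charges are IAO charges, at B3LYP-D3(BJ)/def2-SVP on the data set's geometries. For the proton, N3-H3 stands at 76% of its change in bond order at the transition state, and O7-H3 stands at 77% of its change in bond order. For the new nitrogen-nitrogen bond, N8-N9 stands at 77% of its change in bond order. For the migrating carbon, C1-N9 stands at 59% of its change in bond order, and C1-N3 stands at 35% of its change in bond order. On the two bonds of that carbon: at the transition state, C1-N9 is further along than C1-N3. Over all five bonds, on average the several forming and breaking bonds stand at 65% of their change in bond order at the transition state.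

How high is the saddle point, and under which convention is that said? The convention is this: unless something else is named, an energy here is an electronic energy at B3LYP-D3/TZVP in the gas phase, and a barrier is counted from the separate reactants, each as the data set optimised it on its own. The RGD1 data set reports no path followed from this saddle point at a DFT level; it assigned the saddle point to this reaction with a trained classifier; the energies, at B3LYP-D3/TZVP, are the set's own, and the bond orders and charges are ours, at B3LYP-D3(BJ)/def2-SVP on the set's geometries. The calculation gives a 78.3 kcal/mol barrier in electronic energy at B3LYP-D3/TZVP in the gas phase (above the separate reactants, each as the data set optimised it on its own). For the balance of the two sides it gives a -10.0 kcal/mol reaction energy in electronic energy at B3LYP-D3/TZVP in the gas phase (between the molecules of the two sides, each as the data set optimised it on its own). The way back has a reverse barrier of 88.3 kcal/mol in electronic energy at B3LYP-D3/TZVP in the gas phase (above the product as the data set optimised it on its own).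

Now the verdicts, item by item. On the height: the blind forecast of 62.0 kcal/mol for the barrier in electronic energy at B3LYP-D3/TZVP in the gas phase (above the separate reactants, each as the data set optimised it on its own) came out 16.3 kcal/mol too low. On the breaking bond of the proton: the blind forecast of 1.30 Å for N3-H3 at the transition state came out 0.31 Å too short. On its forming bond: the forecast of 1.20 Å for O7-H3 came out 0.16 Å too long. On the look of the saddle point: the blind forecast that the transition state would be late holds: the transition state is late.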